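`[H]/N=[CH:4]/[CH2:9]/[N:3]=[CH:8]\C`

Two bonds carry this step. C4-N3 forms and C9-C4 breaks. I read that off `[H]/N=[CH:4]/[CH2:9]/[N:3]=[CH:8]\C>>[H]/N=[CH:4]/[N+:3](=[CH:8]/C)[CH2-:9]`. C4 lets go of the methylene carbon C9 and ends up on the nitrogen N3. N3 keeps C9 and C8 as neighbours throughout. The product `[H]/N=C/[N+]([CH2-])=C/C` is drawn with a positive charge on nitrogen and a negative charge on the methylene carbon.

Now the one change. The hydrogen member starts from `[H]/N=[CH:4]/[CH2:9]/[N:3]=[CH:8]\C`. The methyl member starts from `[H]/N=[C:4](\C)[CH2:9]/[N:3]=[CH:8]\C`. The varied group sits on C4 itself. C4 is the atom that takes part in both the forming and the breaking bond. I note that and move on.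

What is open? How high is the barrier in each member? How far has each bond come at the saddle point? Where does the step end?

I need a convention before any energy: barriers are counted from the minimum at the reactant end of the path; unless something else is named they are given in electronic energy, in the gas phase, at ωB97M-V/def2-TZVP//B3LYP-D3(BJ)/def2-SVP. For the barrier, going from the hydrogen member to the methyl member raises the barrier in electronic energy above the minimum at the reactant end of the path at ωB97M-V/def2-TZVP//B3LYP-D3(BJ)/def2-SVP in the gas phase by 3.1 kcal/mol, from 63.8 kcal/mol to 66.9 kcal/mol.

Next the transition states. A word on the yardstick: the bond orders are of Wiberg's kind, in the IAO basis, at B3LYP-D3(BJ)/def2-SVP. On position, the transition state is late in both members.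

I take C4-N3 as my starting bond, the new one at the substituted carbon. In the calculation, C4-N3 is further along than C9-C4 at the transition state of the hydrogen member. Turning to the other reaction, at the transition state of the methyl member, C9-C4 is less advanced than C4-N3.

Now the lengths. The optimised saddle point shows 1.51 Å for C4-N3 and 1.77 Å for C9-C4 at the transition state of the hydrogen member. Its counterpart shows 1.52 Å for C4-N3 and 1.80 Å for C9-C4 at the transition state of the methyl member. Set side by side, the two members are about the same in the C4-N3 distance, the mean share of their change in bond order that the two forming and breaking bonds have made and the synchronicity, all at the transition state.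

Where does the step end? Computed for the two ends of the path, the reaction energy in electronic energy between the minima at the two ends of the path at ωB97M-V/def2-TZVP//B3LYP-D3(BJ)/def2-SVP in the gas phase for the hydrogen member, 34.8 kcal/mol, is lower than that for the methyl member, 37.6 kcal/mol.

One more look, at the geometry's own level. The hydrogen member has a barrier of 58.9 kcal/mol in electronic energy above the minimum at the reactant end of the path at B3LYP-D3(BJ)/def2-SVP in the gas phase for the hydrogen member. The methyl member has a barrier of 62.9 kcal/mol in electronic energy above the minimum at the reactant end of the path at B3LYP-D3(BJ)/def2-SVP in the gas phase for the methyl member.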